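An imine carbon bearing a methyl group sits on a positively charged nitrogen, and a negatively charged methylene carbon ends the chain that starts at this nitrogen: `[H]/N=[C:9](\C)[N+:3](=[CH2:8])/[CH:7]=[CH:5]\[CH2-:4]>>[H]/N=[C:9](\C)[CH2:4]/[CH:5]=[CH:7]\[N:3]=[CH2:8]`. The steps classed with this one are steps that start from one molecule, taken from a public data set and computed anew; they share one pattern of bonds with it: a carbon-carbon bond forms and a carbon-nitrogen bond breaks. The class takes in which changing bonds share an atom and leaves out all else in a structure; in size the members go up to 10 non-hydrogen atoms.

The reactant is an open chain without a ring, and it carries two formal charges of opposite sign. N3 holds the positive charge and has three neighbours: C9, the methylene carbon C8, joined to it by a double bond, and the alkene carbon C7. C9 is the carbon of an imine group: a double bond joins it to a nitrogen that bears one hydrogen, and a single bond joins it to the methyl group. C7 is doubly bonded to C5, and C5 is singly bonded to C4, the methylene end of the chain, which holds the negative charge. Two carbons, C7 and C5, therefore link N3 to C4. In the step, C4-C9 forms and C9-N3 breaks, and C9 is the atom that these two bonds share. The product is an uncharged open chain with two imine groups. Its new bond is C4-C9: C9 bears C4 in place of N3, C4 is a neutral methylene group between C9 and C5, and N3 is a neutral imine nitrogen bound to C7 and doubly bonded to C8.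

Measured from the minimum at the reactant end of the path, the two barriers share one level, B3LYP-D3(BJ)/def2-SVP, which also gave geometries and harmonic frequencies; the gas counts as ideal, 1 atm, 298.15 K; in this class one molecule passes through the saddle point. To reach a free energy of activation the electronic barrier is corrected for zero-point energy, for thermal enthalpy and, through minus the temperature times its change, for entropy. +1.2 kcal/mol: that is the correction of this step, whose barrier is 15.9 kcal/mol in electronic energy and 17.1 kcal/mol in free energy. Among 135 steps of this class the correction runs from -3.1 kcal/mol to -0.2 kcal/mol in four cases of five, with -1.6 kcal/mol as its median; the step told here lies over that range. The rule to carry over: electronic barrier less 1.6 kcal/mol gives the barrier in free energy, within 1.5 kcal/mol for at least four in five counted steps. For this step the median correction gives 14.3 kcal/mol, the computed barrier 17.1 kcal/mol: a gap of 2.8 kcal/mol, outside the margin.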